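In `CCCC[N:9](C)C` the nitrogen N9 carries one butyl group and two methyl groups, and in `C[CH2:1][Cl:3]` the carbon C1 carries one methyl group, two hydrogens and the chlorine Cl3. The step as drawn is `CCCC[N:9](C)C.C[CH2:1][Cl:3]>>CCCC[N+:9](C)(C)[CH2:1]C.[Cl-:3]`. In this step N9-C1 forms and C1-Cl3 breaks. On the right side N9 bears four carbon groups and a formal positive charge, and Cl3 stands alone as a chloride anion, so two neutral molecules give two ions. The step drawn here, read from left to right, is a Menshutkin reaction (an amine with an alkyl halide).

How high should the climb be, judged from these structures alone? The forecaster pictured the nitrogen attacking C1 from the side opposite Cl3. The forecaster judged N9 to be an accessible nucleophile. The forecaster reasoned that the methyl group on C1 would raise the barrier slightly. It reasoned that the three groups on N9 would have to splay out on the way to the saddle point. The forecaster thought chloride a moderate leaving group. It expected that the carbon-chlorine bond would have to stretch substantially before charge separation became favourable. For the far end of the path, the forecaster reasoned that making ions from neutral partners would be uphill without a surrounding medium. It expected solvation of the two ions in the polar continuum to pull the reaction downhill. It expected the separated ions to end below the reactants.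

For the scale of the climb, energies are given in electronic energy at ωB97M-V/def2-TZVP//B3LYP-D3(BJ)/ma-def2-SVP (with p functions on hydrogen) in a conductor-like polarizable continuum model of acetonitrile, unless something else is named, and a barrier is counted from the separated molecules; the geometries were optimised in that medium too. The calculation finds a barrier in electronic energy above the separated molecules at ωB97M-V/def2-TZVP//B3LYP-D3(BJ)/ma-def2-SVP (with p functions on hydrogen) in a conductor-like polarizable continuum model of acetonitrile that comes to 14.8 kcal/mol. The blind forecast of 27.0 kcal/mol for the barrier in electronic energy above the separated molecules at ωB97M-V/def2-TZVP//B3LYP-D3(BJ)/ma-def2-SVP (with p functions on hydrogen) in a conductor-like polarizable continuum model of acetonitrile lies 12.2 kcal/mol over the calculated value.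

The two partners also form a complex, the minimum at the reactant end of the path, and this minimum is a second starting point. Counted from that complex, the same saddle point has a barrier in electronic energy above the complex of the two partners at ωB97M-V/def2-TZVP//B3LYP-D3(BJ)/ma-def2-SVP (with p functions on hydrogen) in a conductor-like polarizable continuum model of acetonitrile that comes to 16.0 kcal/mol. The two zeros can also be set apart at the level of the geometry. Counted from the complex of the two partners the barrier in electronic energy at B3LYP-D3(BJ)/ma-def2-SVP (with p functions on hydrogen) in a conductor-like polarizable continuum model of acetonitrile is 2.2 kcal/mol higher than counted from the separated molecules. The depth of the complex is no sharp number here: in a double-zeta basis close partners borrow each other's basis functions, and that lowers both the complex and the transition state by a few kcal/mol against the separated molecules.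

Next the saddle point and the minima stay as they are, and only the method of the energy changes. With the saddle point and the minima on both sides kept as optimised at B3LYP-D3(BJ)/ma-def2-SVP (with p functions on hydrogen), the barrier in electronic energy above the separated molecules in a conductor-like polarizable continuum model of acetonitrile comes to 7.3 kcal/mol at B3LYP-D3(BJ)/ma-def2-SVP (with p functions on hydrogen), 15.1 kcal/mol at M06-2X/def2-TZVP, 14.5 kcal/mol at ωB97X-D/def2-TZVP and 14.8 kcal/mol at ωB97M-V/def2-TZVP.

Where the step leads is the last question. The step has a reaction energy of -19.8 kcal/mol in electronic energy between the separate, relaxed molecules of the two sides at ωB97M-V/def2-TZVP//B3LYP-D3(BJ)/ma-def2-SVP (with p functions on hydrogen) in a conductor-like polarizable continuum model of acetonitrile. The blind forecast of -8.0 kcal/mol for the reaction energy in electronic energy between the separate, relaxed molecules of the two sides at ωB97M-V/def2-TZVP//B3LYP-D3(BJ)/ma-def2-SVP (with p functions on hydrogen) in a conductor-like polarizable continuum model of acetonitrile lies 11.8 kcal/mol over the calculated value. The path has a reaction energy of -24.5 kcal/mol in electronic energy between the minima at the two ends of the path at ωB97M-V/def2-TZVP//B3LYP-D3(BJ)/ma-def2-SVP (with p functions on hydrogen) in a conductor-like polarizable continuum model of acetonitrile. The same path has a reaction energy of -28.9 kcal/mol in electronic energy between the minima at the two ends of the path at B3LYP-D3(BJ)/ma-def2-SVP (with p functions on hydrogen) in a conductor-like polarizable continuum model of acetonitrile.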